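`C[C:3]1=[CH:1][CH2:6][S:2](=O)(=O)[CH2:10][CH:8]=[C:5]1C#N>>C/[C:3]([CH:1]=[CH2:6])=[C:5](\C#N)[CH:8]=[CH2:10].O=[S:2]=O`

`C[C:3]1=[CH:1][CH2:6][S:2](=O)(=O)[CH2:10][CH:8]=[C:5]1c1ccncc1>>C/[C:3]([CH:1]=[CH2:6])=[C:5](\c1ccncc1)[CH:8]=[CH2:10].O=[S:2]=O`

One class holds both reactions shown: taken from left to right as drawn, either one is a cheletropic loss of sulfur dioxide from a 2,7-dihydrothiepine 1,1-dioxide to a hexa-1,3,5-triene whose middle double bond is cis along the chain.

The single change between the two structures is the group on C5: a cyano group in the cyano member, a 4-pyridyl group in the 4-pyridyl member. The left-hand side of each reaction holds one molecule, a seven-membered ring of S2, C6, C1, C3, C5, C8 and C10. In this ring S2 carries two oxygens and is joined to the methylene carbons C6 and C10, and C3 carries a methyl group. The right-hand side holds two molecules: sulfur dioxide, made up of S2 and its two oxygens, and an open chain of six carbons running C6, C1, C3, C5, C8, C10. In both members C6-S2 and C10-S2 break. C6-C1, C3-C5 and C8-C10 each rise to a double bond, and C1-C3 and C5-C8 each drop to a single bond. The changed group stands on C5 on both sides, and C5 is itself an atom whose bonds change: its double bond on the left-hand side is to C8, on the right-hand side to C3. C5 is bonded to neither S2 nor C10. C10 lies two bonds from C5 through C8, and C6 lies three bonds from C5 through C3 and C1.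

Right-hand side less left-hand side, taken between the separate, relaxed molecules of the two sides: that is either member's reaction energy; only the medium changes; the reaction energies stay electronic and at B3LYP-D3(BJ)/def2-SVP; the structures of reactants and products were optimised once, in the gas phase, and both media use them; lower means further towards the negative; at 1.0 kcal/mol or less apart, two reaction energies are too close to call.

In the gas phase, 10.4 kcal/mol is computed as the reaction energy of the cyano member, 16.0 kcal/mol as that of the 4-pyridyl member; the two differ by 5.6 kcal/mol, with the cyano member the lower.

Taken in a conductor-like polarizable continuum model of acetonitrile, the reaction energy is 13.3 kcal/mol in the cyano member's case and 19.4 kcal/mol in the 4-pyridyl member's, so that the cyano member lies 6.1 kcal/mol lower.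

The 4-pyridyl member's reaction energy less the cyano member's equals the energy of an exchange on paper, in which the 4-pyridyl member's reaction runs forwards and the cyano member's backwards.

Between the gas phase and the conductor-like model of acetonitrile the shifts in reaction energy are +2.9 kcal/mol for the cyano member, +3.4 kcal/mol for the 4-pyridyl member; the difference was +5.6 kcal/mol and becomes +6.1 kcal/mol: a change of 0.5 kcal/mol.

In this class, where 128 pairs of 92 reactions are counted, a reaction energy shifts by 3.0 kcal/mol in the median, a difference by 0.4 kcal/mol (sizes only); eight in ten differences change by 0.7 kcal/mol at most; for the 82 pairs that can be ranked in the gas phase, the ranking in the conductor-like model of acetonitrile is the same in 70, reversed in none and too close to call in 12; this pair was itself counted.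

Given a further pair from this class, the difference in the gas phase is kept as the estimate in the conductor-like model of acetonitrile, with 0.7 kcal/mol either way covering eight cases out of ten; in 70 of the 82 ranked pairs the lower member stays the same; the 0.4 kcal/mol of a difference compares with 3.0 kcal/mol for a reaction energy on its own: at least double; what is measured is the change of medium, not the error of the continuum model.

For this pair the rule is off by 0.5 kcal/mol, a miss within the 0.7 kcal/mol that covers eight pairs in ten; in the gas phase as in the conductor-like model of acetonitrile, the lower reaction energy belongs to the cyano member.

How often such an estimate holds was counted on some computed cases of the class; for further cases it may hold less often.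

B3LYP-D3(BJ)/def2-SVP puts the gas-phase reaction energies too low: on the same geometries ωB97M-V/def2-TZVP gives +18.4 kcal/mol for the cyano member and +23.5 kcal/mol for the 4-pyridyl member.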